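What does one group on the end of a diene, ethyl or methoxy, do to the barrier of a ring closure and to its transition state?

The methoxy member runs as `CO/[CH:6]=[CH:9]/[CH:2]=[CH2:4].O=[N+]([O-])[C:7]#[C:3]C(F)(F)F>>CO[C@@H:6]1[CH:9]=[CH:2][CH2:4][C:3](C(F)(F)F)=[C:7]1[N+](=O)[O-]`. The ethyl member runs as `CC/[CH:6]=[CH:9]/[CH:2]=[CH2:4].O=[N+]([O-])[C:7]#[C:3]C(F)(F)F>>CC[C@@H:6]1[CH:9]=[CH:2][CH2:4][C:3](C(F)(F)F)=[C:7]1[N+](=O)[O-]`. The alkyne is the same in both, with a nitro group on C7 and a trifluoromethyl group on C3. Two bonds form, C4-C3 and C6-C7, and a six-membered ring closes. Inside the old diene, C4-C2 drops to a single bond, C9-C6 drops to a single bond, and C2-C9 rises to a double bond. C3-C7, drawn triple in the alkyne, is drawn double in the ring.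

The group that varies stands on C6. It is attached directly to an atom that gains a bond in this step, while C4, the other end of the diene, carries only hydrogens in both members. That leaves several questions open. How high is each barrier? How far has each new bond come at each transition state? What charge sits on the two diene ends? Where does each step finish?

The barriers come first. What follows is electronic energy at ωB97M-V/def2-TZVP on geometries from B3LYP-D3(BJ)/def2-SVP in the gas phase, with each barrier counted from the separated molecules, wherever nothing else is named. In the calculation, from the ethyl member to the methoxy member the barrier in electronic energy above the separated molecules at ωB97M-V/def2-TZVP//B3LYP-D3(BJ)/def2-SVP in the gas phase goes down by 2.3 kcal/mol, from 7.1 kcal/mol to 4.8 kcal/mol.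

Where on the path does each transition state stand? By bond order is meant the Wiberg bond order in the IAO basis, by charge the IAO charge, at B3LYP-D3(BJ)/def2-SVP. For the two optimised structures, the transition state is early in both members.

The group stands on C6. The bond to ask about next is C6-C7, with C4-C3 as its counterpart at the unsubstituted end. Which of the two has come further in each member? At the transition state of the methoxy member, C6-C7 is less advanced than C4-C3. On the ethyl side, at the transition state of the ethyl member, C4-C3 is further along than C6-C7.

What charge does the carbon carrying the group hold at this point? The charge on C6 at the transition state of the methoxy member, 0.12 e, is more positive than that at the transition state of the ethyl member, -0.06 e. At the methylene end of the diene, the methoxy member shows C4 with a charge of -0.28 e at the transition state of the methoxy member, and the ethyl member shows C4 with a charge of -0.26 e at the transition state of the ethyl member.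

What about the two alkyne carbons and the overall progress of the bonds? The two members are about the same in the mean share of their change in bond order that the two forming bonds have made, the charge on C3, the charge on C7 and the synchronicity, all at the transition state.

Where does each step finish, once the ring stands? The calculation finds that the reaction energy in electronic energy between the separate, relaxed molecules of the two sides at ωB97M-V/def2-TZVP//B3LYP-D3(BJ)/def2-SVP in the gas phase for the methoxy member, -81.4 kcal/mol, is higher than that for the ethyl member, -86.9 kcal/mol.

How do the barriers look at the level of the geometries themselves? There, the barrier in electronic energy above the separated molecules at B3LYP-D3(BJ)/def2-SVP in the gas phase for the methoxy member, -2.1 kcal/mol, is lower than that for the ethyl member, -0.3 kcal/mol.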